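As drawn in `CC(C)/[CH:2]=[S+:7]/[O-:4].C/[CH:9]=[CH:3]\c1ccoc1>>CC(C)[C@@H:2]1[S:7][O:4][C@@H:3](c2ccoc2)[C@H:9]1C`, an isopropyl group sits on C2, a methyl group on C9 and a furan ring on C3, the ring being attached through its beta carbon. The step drawn here, read from left to right, is a 1,3-dipolar cycloaddition of a sulfine (a thiocarbonyl oxide) to an alkene. The first molecule is a chain of three atoms: C2, S7 and O4. C2 bears the isopropyl group and one hydrogen and is joined by a double bond to S7, which carries a positive formal charge. S7 is joined by a single bond to O4, which carries a negative formal charge. The isopropyl group and O4 stand trans across the double bond between C2 and S7. The second molecule is an alkene with a double bond between C9 and C3. C9 bears the methyl group and one hydrogen, C3 bears the furan ring and one hydrogen, and the methyl group and the furan ring stand cis across that double bond. The two ends of the chain, C2 and O4, are the atoms that bond to the alkene: C2 to the methyl-bearing C9, and O4 to the furan-bearing C3. Two bonds form, C2-C9 and O4-C3. C2-S7 drops to a single bond, and C9-C3 drops to a single bond. At the saddle point the five reacting atoms form a ring, and the transition state is exo. The product holds a saturated ring of five atoms, in which sulfur and oxygen are neighbours and neither carries a formal charge; C2, C9 and C3 are its three stereocentres, each still bearing its own group and one hydrogen. The geometries come from B3LYP-D3(BJ)/def2-SVP; the barriers, electronic energies in the gas phase, count from the separated molecules. This step's barrier reads 19.3 kcal/mol at B3LYP/def2-SVP and 8.8 kcal/mol at B3LYP-D3(BJ)/def2-SVP, a move by -10.5 kcal/mol. Eight of ten of the 423 steps of its class computed alike show a move between -12.4 kcal/mol and -8.1 kcal/mol, with a median of -10.3 kcal/mol: this step lies inside that span. In eight of ten or more of these steps the class's median, added to the barrier at B3LYP/def2-SVP, gave the barrier at B3LYP-D3(BJ)/def2-SVP to within 2.2 kcal/mol: on a next step of the class computed alike allow for that much. For this step the sum is 9.0 kcal/mol and the barrier at B3LYP-D3(BJ)/def2-SVP 8.8 kcal/mol: 0.2 kcal/mol apart, within the allowance. A basis as small as def2-SVP describes oxidised sulfur poorly. B3LYP-D3(BJ)/def2-SVP puts this step's barrier too low: on the same geometries ωB97M-V/def2-TZVP gives 20.4 kcal/mol.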